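Let us start with what the forecaster could see, and what it could not. It had the structures of both sides, the bonds that change and the question, and you should keep in mind that it had no number from any calculation. Here is the reaction as drawn, with the reacting atoms labelled: `CC[C:4]1=[CH:9][CH2:3][C:2](=O)[O:6][C@@H:1]1C>>CC/[C:4]([CH:9]=[CH2:3])=[CH:1]/C.O=[C:2]=[O:6]`.

As drawn, from left to right, this step is a retro-hetero-Diels-Alder loss of carbon dioxide from a 3,6-dihydro-2-pyranone to a diene.

Read the left side with me. What do you find? The ring has six atoms: C1, O6, C2, C3, C9 and C4. An ethyl group stands on C4, a methyl group stands on C1, and the drawn ring double bond joins C4 and C9. C2 carries the carbonyl oxygen and is tied to the ring oxygen O6. Now compare the right side. Two bonds break, C1-O6 and C3-C2. C3-C9 rises to a double bond. C4-C1 rises to a double bond. O6-C2 rises to a double bond. C9-C4 drops to a single bond.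

How would you reason from this alone? The forecaster pictured a cyclic array with both breaking bonds stretched in one transition state. It expected each of them to be partly broken and the transition state to sit in the middle of the path. The forecaster reasoned that the methyl group and the developing allylic conjugation would ease the break of C1-O6. That bond should be the more stretched of the two. C3-C2 was expected to lag slightly and to stay a little shorter. For the energy, the forecaster argued that two strong sigma bonds would break against a single new pi bond, but it miscounted: the net gain is two pi bonds. It reasoned that the stability of carbon dioxide would be felt only near the product. The forecaster inferred its figure for the barrier from these two points.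

Now to the optimised structures, and to the bond at the carbonyl carbon. The calculation has C3-C2 measuring 1.52 Å at the reactant end of the path and C3-C2 measuring 1.78 Å at the transition state. The forecast of 2.05 Å for C3-C2 came out 0.27 Å too long.

What about the bond at the ring oxygen? Here the computed path has C1-O6 measuring 1.44 Å at the reactant end of the path and C1-O6 measuring 2.24 Å at the transition state. The forecast of 2.10 Å for C1-O6 came out 0.14 Å too short, which counts as a hit.

Lengths are one measure, and you can also count electrons between atoms. The bond orders are of Wiberg's kind, in the IAO basis and the charges are IAO charges, at B3LYP-D3(BJ)/def2-SVP. The two breaking bonds stand at C3-C2 with a bond order of 0.60 at the transition state and C1-O6 with a bond order of 0.24. Around the ring you find C3-C9 with a bond order of 1.30, C4-C1 with a bond order of 1.42 and O6-C2 with a bond order of 1.53. The drawn double bond appears as C9-C4 with a bond order of 1.43. How far has each breaking bond come? C3-C2 has made 37% of its change in bond order, and C1-O6 has made 74% of its change in bond order. Averaging the pair, the two breaking bonds have made 55% of their change in bond order on average.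

Where on the path does that place the saddle point? The blind forecast that the transition state would be central holds: the transition state is central. And the course of the path? Along the path C1-O6 changes before C3-C2, and the path runs in one stage.

That leaves the energies. The level is ωB97M-V/def2-TZVP//B3LYP-D3(BJ)/def2-SVP in the gas phase and the energies are given in free energy (harmonic, 1 atm), unless something else is named; a barrier is counted from the reactant at its lowest located minimum. Between the two sides of the equation stands a -9.0 kcal/mol reaction energy in free energy (harmonic, 1 atm) between the separate, relaxed molecules of the two sides at ωB97M-V/def2-TZVP//B3LYP-D3(BJ)/def2-SVP in the gas phase.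

And how high is the climb? Keeping the structures of the saddle point and of the minima on both sides as B3LYP-D3(BJ)/def2-SVP gave them, the barrier in free energy (harmonic, 1 atm) above the reactant at its lowest located minimum in the gas phase is 41.0 kcal/mol at B3LYP-D3(BJ)/def2-SVP, 41.0 kcal/mol at B3LYP/6-31G(d), 38.2 kcal/mol at B3LYP-D3(BJ)/def2-TZVP, 44.5 kcal/mol at PBE0-D3(BJ)/def2-TZVP and 47.8 kcal/mol at ωB97M-V/def2-TZVP. The blind forecast of 38.0 kcal/mol for the barrier in free energy (harmonic, 1 atm) above the reactant at its lowest located minimum at ωB97M-V/def2-TZVP//B3LYP-D3(BJ)/def2-SVP in the gas phase came out 9.8 kcal/mol too low.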